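`C1CC1[C:2]#[N+:6][O-:5].COB(OC)[C:1]#[CH:8]>>COB(OC)[c:1]1[o:5][n:6][c:2](C2CC2)[cH:8]1`

`C1CC1[C:2]#[N+:6][O-:5].CO[C:1]#[CH:8]>>CO[c:1]1[o:5][n:6][c:2](C2CC2)[cH:8]1`

The pair shown is made of two reactions of a single class: from left to right as drawn, a 1,3-dipolar cycloaddition of a nitrile oxide to an alkyne each time.

The single change between the two reactions is the group on C1: the dimethoxyboryl member carries a boron atom with two methoxy groups there, the methoxy member an oxygen atom with one methyl group. On the left-hand side of each reaction stand two molecules. One is cyclopropyl nitrile oxide, in which C2 bears the three-membered ring and a triple bond to N6, and O5 is attached to N6; N6 carries a positive formal charge and O5 a negative one. The other is a terminal alkyne, with a triple bond between C1 and C8 and a hydrogen on C8. On the right-hand side stands one uncharged molecule, a five-membered ring running C1, O5, N6, C2, C8. It has two bonds that the left-hand side lacks, C2-C8 and O5-C1, the same pair in both members. The two triple bonds are gone: C2-N6 and C8-C1 are drawn as double bonds of the ring. The changed group stands directly on C1 on both sides. C1 is an atom whose bonds change: on the left-hand side it is an alkyne carbon, and on the right-hand side it is the ring carbon bonded to O5.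

Two reaction energies within 1.0 kcal/mol of each other are too close to call; otherwise the more negative one is named as the lower; structures are not part of the comparison: reactants and products are those optimised at B3LYP-D3(BJ)/def2-SVP for both levels; both reaction energies are defined alike: the difference between the separate, relaxed molecules of the two sides, with the left-hand side subtracted; the four reaction energies are electronic energies, computed for the gas phase.

For the reaction energy at B3LYP-D3(BJ)/def2-SVP the calculation returns -79.2 kcal/mol for the dimethoxyboryl member and -91.3 kcal/mol for the methoxy member; the difference comes to 12.1 kcal/mol, and the lower value belongs to the methoxy member.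

At ωB97M-V/def2-TZVP the dimethoxyboryl member shows a reaction energy of -80.8 kcal/mol, the methoxy member one of -95.0 kcal/mol, so that the methoxy member lies 14.2 kcal/mol lower.

Subtracting the dimethoxyboryl member's reaction energy from the methoxy member's gives the energy of a formal exchange: the methoxy member's reaction forwards, the dimethoxyboryl member's backwards.

The dimethoxyboryl member's reaction energy shifts by -1.6 kcal/mol between B3LYP-D3(BJ)/def2-SVP and ωB97M-V/def2-TZVP; the methoxy member's shifts by -3.7 kcal/mol; the difference reads -12.1 kcal/mol at B3LYP-D3(BJ)/def2-SVP and -14.2 kcal/mol at ωB97M-V/def2-TZVP and so changes by 2.1 kcal/mol.

The count for this class covers 101 pairs built from 82 reactions: a reaction energy shifts by 3.1 kcal/mol in the median, a difference by 0.5 kcal/mol (sizes only); eight in ten differences change by 1.1 kcal/mol at most; 61 pairs can be ranked at B3LYP-D3(BJ)/def2-SVP, and at ωB97M-V/def2-TZVP the ranking is unchanged in 51, reversed in none and lost, as too close, in 10; that count includes this pair.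

In the case of one more pair from this class, the difference at ωB97M-V/def2-TZVP can be put equal to the one at B3LYP-D3(BJ)/def2-SVP, a rule that is off by 1.1 kcal/mol or less eight times out of ten; of the 61 ranked pairs the ranking survives in 51; one reaction energy alone shifts by 3.1 kcal/mol in the median, at least double the 0.5 kcal/mol of a difference; the counts compare one setting with the other and give no verdict on either level.

This pair: a change of 2.1 kcal/mol in the difference, outside the 1.1 kcal/mol that covers eight pairs in ten; the methoxy member stays the lower member, at B3LYP-D3(BJ)/def2-SVP and at ωB97M-V/def2-TZVP.

How often such an estimate holds was counted on some computed cases of the class; for further cases it may hold less often.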